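What does the reaction `O=C(C(F)(F)F)[C:6]1=[C:9](C(F)(F)F)[C@H:3]2CC[C@@H:8]1[C:7]2=[O:1]>>[O+:1]#[C-:7].O=C(C(F)(F)F)[C:6]1=[CH:8]CC[CH:3]=[C:9]1C(F)(F)F` do at its labelled atoms, and what margin belongs on its barrier?

The step drawn here, read from left to right, is a cheletropic loss of carbon monoxide from a cyclic ketone to a diene.

C8-C7 and C3-C7 are the two bonds that break, and no pair of atoms that stands apart in the reactant becomes bonded. The reactant `[O:1]=[C:7]1[C@H:8]2CC[C@@H:3]1[C:9](C(F)(F)F)=[C:6]2C(=O)C(F)(F)F` is a bridged bicyclic ketone with seven ring carbons. C3 and C8 are its bridgeheads, each carrying one hydrogen, and three bridges join them: C7 alone as the carbonyl carbon with O1, the alkene pair C9 and C6, and two methylene groups. C3 is bonded to C9, and C8 to C6. C9 carries a trifluoromethyl group; C6 carries a trifluoroacetyl group, whose carbonyl carbon bears a second trifluoromethyl group. Breaking C8-C7 and C3-C7 frees C7 with O1 as carbon monoxide, `[C-:7]#[O+:1]`, drawn with a triple bond between C7 and O1, a positive formal charge on O1 and a negative one on C7. The organic product `O=C([C:6]1=[CH:8]CC[CH:3]=[C:9]1C(F)(F)F)C(F)(F)F` is a six-membered carbocycle. In it, C8-C6 rises to a double bond, C9-C3 rises to a double bond, and C6-C9 drops to a single bond. The diene runs C8, C6, C9, C3, its inner carbons being the two that bear the fluorinated groups, and the two methylene groups link its ends.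

All barriers rest on electronic energies from B3LYP-D3(BJ)/def2-SVP; each barrier stands above the reactant at its lowest located minimum; no structure was relaxed in a solvent model: each such model acts on the gas-phase geometries as they are. The barrier of this step is 31.8 kcal/mol in the gas phase, 32.0 kcal/mol in a conductor-like polarizable continuum model of toluene, and the shift is +0.2 kcal/mol. Looking at all 453 counted steps of this class, the same change of medium shifts the barrier by +1.1 kcal/mol in the median, and by +0.6 kcal/mol to +1.4 kcal/mol in eight of ten; this step, itself counted, lies below that span. Where a further step of this class comes in, the barrier in the conductor-like model of toluene is estimated as the one in the gas phase plus 1.1 kcal/mol, in most cases within 0.5 kcal/mol (so far does the span reach from its median); the margin tells how well the one medium's barrier can stand in for the other's, nothing on the continuum model's accuracy. Worked through for this step, 31.8 kcal/mol plus 1.1 kcal/mol equals 32.9 kcal/mol; computed in the conductor-like model of toluene, the barrier is 32.0 kcal/mol, a distance of 0.9 kcal/mol, outside the margin; the barrier in the gas phase, left as it is, lies 0.2 kcal/mol from the value computed in the conductor-like model of toluene: nearer than the rule's estimate.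

How often such an estimate holds was counted on some computed cases of the class; for further cases it may hold less often.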